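In `COc1ccccc1-[n:8]1[n:4][c:1](C)[o:6][c:9]1=O>>COc1ccccc1[N-:8][N+:4]#[C:1]C.O=[C:9]=[O:6]`, C1-O6 and N8-C9 break, no bond forms between separate atoms, and the ring splits into two molecules. The starting material is a single five-membered ring holding two nitrogens, one oxygen and two carbons, with an aryl group on one nitrogen and a methyl group on one carbon. The other ring carbon carries a carbonyl oxygen outside the ring. Going round from the nitrogen with the aryl group, the atoms run N8, N4, C1, O6 and C9, and C9 is bonded back to N8. C9 is the carbonyl carbon, flanked by O6 and N8. C1 lies between N4 and O6 and bears the methyl group. N4 carries no substituent. N8 bears the aryl group, a benzene ring with a methoxy group on the carbon next to the one attached to N8. Carbon dioxide is one product: C9 leaves with O6 and its carbonyl oxygen, and C9-O6 rises to a double bond. In the other product, an open chain, C1 and N4 are joined by a triple bond, N4 bears a positive charge and N8 a negative charge.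

For this reaction's class there is a card (the numbers of one class's reactions, counted together), made from 47 reactions that we computed ourselves; as drawn, each is a loss of carbon dioxide from a 1,3,4-oxadiazol-2(3H)-one to a nitrile imine; they all start from a 3-methyl-1,3,4-oxadiazol-2-one with an aryl or hetaryl group at position 5, a 3-ethyl-1,3,4-oxadiazol-2-one with an aryl or hetaryl group at position 5, or a 5-methyl-1,3,4-oxadiazol-2-one with an aryl or hetaryl group on nitrogen 3. Measured from the minimum at the reactant end of the path, every barrier here is an electronic energy at ωB97M-V/def2-TZVP//B3LYP-D3(BJ)/def2-SVP in the gas phase. Eight of ten barriers of the card lie between 58.5 kcal/mol and 62.3 kcal/mol; the median is 60.2 kcal/mol. On its own members, one left out at a time, the card's estimate errs by 1.3 kcal/mol on the mean and stays within two kcal/mol for 79% of them. Without this reaction in the count the card's median, its estimate, is 60.2 kcal/mol. Computed for this reaction itself, the barrier is 57.4 kcal/mol. The range of eight in ten of the card's barriers has this one under its lower end. The estimate is 2.8 kcal/mol too high; this miss is larger than the card's mean error, 1.3 kcal/mol. At the saddle point, for C1-O6 the card's middle eight tenths run from 2.28 Å to 2.48 Å, the card's estimate is 2.46 Å, the calculated length 2.32 Å; for N8-C9 the card's middle eight tenths run from 1.66 Å to 1.77 Å, the card's estimate is 1.68 Å, the calculated length 1.72 Å.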